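What could the forecaster see, and what was hidden from it? It had the two drawn structures, the list of bonds that change, the level and the medium. It had no number from the calculation.

The reactant is `C[C-:5]=[N+:6]=[C:4](C)[CH:1](N)[CH2:7]C` and the product is `C/[C:5](=[N:6]/[C:4](C)=[CH:1]/N)[CH2:7]C`. The drawing of the reactant puts a formal negative charge on C5 and a formal positive charge on N6, and the drawing of the product carries no formal charges. C1 bears an amino group and the ethyl group whose methylene carbon is C7. Between the two pictures C7-C1 breaks and C7-C5 forms. The reacting atoms C1, C4, N6, C5 and C7 make a ring of five at the saddle point.

What has to be known to guess a barrier from this alone? The forecaster reasoned that an alkyl carbon is a poor migrating group and that the bridging arrangement would be costly. It thought that the amino group on C1 would help the ethyl group depart, and that the charged C5 would be an eager place for it to land. The barrier was therefore expected to sit under that of an unassisted alkyl shift.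

What has to be known to place the saddle point? The forecaster judged the charged reactant to be high in energy and the neutral product to be much more stable. From that it expected a transition state that looks like the reactant. The breaking bond should then be only moderately stretched, and the forming bond should still be the longer of the two.

Now the geometry. At the saddle point the calculation gives 2.38 Å for C7-C5 and 2.14 Å for C7-C1 at the transition state. Lengths alone do not say how much bonding is left, and a second measure is needed: by bond order is meant the Wiberg bond order in the IAO basis, by charge the IAO charge, at B3LYP-D3(BJ)/def2-SVP on the data set's geometries. On the bond that forms, C7-C5 has made 34% of its change in bond order at the transition state. On the bond that breaks, C7-C1 has made 52% of its change in bond order. The two neighbours in the ring can be asked too, and the calculation gives a C4-C1 bond order of 1.23 and a C4-N6 bond order of 1.39.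

How high is the climb, and on what footing is it counted? The convention comes before any energy: barriers are counted from the reactant as the data set optimised it on its own; unless something else is named they are given in electronic energy, in the gas phase, at B3LYP-D3/TZVP. Bond orders and charges are ours, at B3LYP-D3(BJ)/def2-SVP on the geometries of the RGD1 data set; the energies are that set's own, at B3LYP-D3/TZVP; the set assigned the saddle point to this reaction with a trained classifier, and it reports no path followed from it at a DFT level. For the forward direction the calculation gives a barrier of 49.1 kcal/mol in electronic energy at B3LYP-D3/TZVP in the gas phase (above the reactant as the data set optimised it on its own). For the balance between the two sides it gives a reaction energy of -27.0 kcal/mol in electronic energy at B3LYP-D3/TZVP in the gas phase (between the molecules of the two sides, each as the data set optimised it on its own). For the way back it gives a reverse barrier in electronic energy at B3LYP-D3/TZVP in the gas phase (above the product as the data set optimised it on its own) that comes to 76.1 kcal/mol.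

The verdicts can now be taken item by item. On the forming bond: the blind forecast of 2.30 Å for C7-C5 at the transition state is 0.08 Å shorter than the calculated value and counts as a hit. On the breaking bond: the forecast of 2.15 Å for C7-C1 is 0.01 Å longer than the calculated value and counts as a hit. On the place of the saddle point between the two sides: the blind forecast that the transition state would be early does not hold: the saddle point is central. On the height of the climb: the blind forecast of 29.0 kcal/mol for the barrier in electronic energy at B3LYP-D3/TZVP in the gas phase (above the reactant as the data set optimised it on its own) lies 20.1 kcal/mol under the calculated value.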